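`O[C@@H]1[C@@H]2C[N:1]2[CH2:5]1`

How far does the barrier of a step like this one differ between two kinds of calculation, and what do I allow for on the next step of its kind?

Good question, and we begin with the drawing, where a hydroxyl group sits on the carbon next to C5 and N1 is bonded directly to C5: `O[C@@H]1[C@@H]2C[N:1]2[CH2:5]1>>O[C@@H]1[C@@H]2C[NH+:1]2[CH-:5]1`. A class here gathers steps in which the same bonds change; in this step a hydrogen-nitrogen bond forms and a carbon-hydrogen bond breaks; its fellow members are steps that start from one molecule, from two public data sets, recomputed here. In the steps of one class the same bonds change and the same ones share an atom; the members have at most 9 non-hydrogen atoms.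

Now take the reactant, `O[C@H]1[CH2:5][N:1]2C[C@@H]12`, one part at a time. It is a fused bicycle of five ring atoms, a three-membered ring and a four-membered ring sharing one carbon-nitrogen bond. Besides C5, N1 is bonded to the ring-fusion carbon and to a further methylene carbon, and it carries no hydrogen. The hydroxyl-bearing carbon lies between C5 and the ring-fusion carbon. C5 is itself a methylene carbon, bearing H5 and a second hydrogen. In the step, C5-H5 breaks and N1-H5 forms, so H5 passes between two bonded atoms. In the product, `O[C@H]1[CH-:5][NH+:1]2C[C@@H]12`, N1 bears the former H5 and a formal positive charge, and C5 bears a single hydrogen and a formal negative charge.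

On geometries from B3LYP-D3(BJ)/def2-SVP throughout: electronic energies in the gas phase, with barriers from the minimum at the reactant end of the path. 87.9 kcal/mol at M06-2X/def2-TZVP, 87.7 kcal/mol at ωB97M-V/def2-TZVP: this step's barrier moves by -0.2 kcal/mol between the two. That move has a median of -1.2 kcal/mol in its class (223 steps computed alike) and runs from -2.5 kcal/mol to 0.0 kcal/mol in eight of ten: this step lies inside that span. The class's median move, -1.2 kcal/mol, is smaller than the allowance, so it is the allowance that counts; for a next step computed alike expect the barrier at ωB97M-V/def2-TZVP within 1.3 kcal/mol of its barrier at M06-2X/def2-TZVP plus the class's median: it held in eight of ten or more of these steps. This step itself: 87.9 kcal/mol at M06-2X/def2-TZVP against 87.7 kcal/mol at ωB97M-V/def2-TZVP, 0.2 kcal/mol apart; with the median added 86.7 kcal/mol, 1.0 kcal/mol apart: within the allowance; on this step the median added makes the miss larger, not smaller. The 223 steps counted include this step.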